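`N(CC)C(=O)N(c1ncc(c(N2C[C@H](CC2)N)[c:3]1)C(Nc1cccnc1)=O)C[CH:4]=[CH2:6]`

C4-C3 is the one bond I must make in `N(CC)C(=O)N(c1ncc(c(N2C[C@H](CC2)N)[c:3]1)C(Nc1cccnc1)=O)C[CH:4]=[CH2:6]>>c1c(c([c:3]2c(N(C(=O)NCC)C[C@H:4]2[CH2:6])n1)N1CC[C@@H](C1)N)C(Nc1cccnc1)=O`. No drawn bond breaks. C6-C4 drops to a single bond. That is my whole list of drawn changes, and I commit to it.

Now the neighbours. C3 is the radical carbon of the pyridine ring. One ring neighbour of C3 carries the urea nitrogen, and that nitrogen carries the allyl group. The other ring neighbour carries the nitrogen of the aminopyrrolidine. The carboxamide stands on the next ring carbon beyond that one. C4 is the inner alkene carbon of the allyl group, and C6 is the terminal one. C4 is the carbon that gets attacked, so the allyl chain links it back to the ring through nitrogen. In the product, C4 belongs to the new ring, and C6 hangs off it as a methylene radical.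

The drawing shows a five-membered ring closure by an aryl radical on an allyl group.

I have questions now. How close are C4 and C3 at the saddle point? What does C6-C4 look like there? How high is the climb? Where does the step finish?

I take the forming bond. The calculation finds C4-C3 at 2.28 Å at the saddle point. For scale, the same pair has a C4-C3 separation of 1.52 Å at the path's end.

Next I take the alkene bond and line up its three pictures. C6-C4 shows a C6-C4 distance of 1.32 Å at the reactant end of the path, a C6-C4 distance of 1.35 Å at the saddle point and a C6-C4 distance of 1.49 Å at the path's product end.

I turn to the energies: values are gas-phase electronic energy, counted from the starting minimum.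

Behind both geometries and energies stands a neural network potential, OrbMol v2.

How high is the climb? It comes out as a 4.8 kcal/mol barrier. The path was traced from one starting conformer.

And the balance of the whole step? I write down a reaction energy that comes to -32.5 kcal/mol from start to end of the path. The potential stands in for ωB97M-V with def2-TZVPD.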